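`C1CC1[C:7](C1CC1)=[S+:2][O-:4].FC(F)(F)[C:6]#[C:5]C(F)(F)F`

Two groups sit on C7 in each of the four reactants considered in this case: two cyclopropyl groups in `[O-:4][S+:2]=[C:7](C1CC1)C1CC1`, two cyanomethyl groups in `N#CC[C:7](CC#N)=[S+:2][O-:4]`, two methoxymethyl groups in `COC[C:7](COC)=[S+:2][O-:4]` and two methyl groups in `C[C:7](C)=[S+:2][O-:4]`. C7 is doubly bonded to S2, and S2 carries O4, drawn with a positive formal charge on sulfur and a negative one on oxygen. O4 bears no group at all, so the chain C7-S2-O4 is substituted at one terminus alone. The partner is the same throughout: `FC(F)(F)[C:6]#[C:5]C(F)(F)F`, an alkyne with a trifluoromethyl group on each of its two carbons, C5 and C6.

The cyclopropyl member can stand as the example of the change: `C1CC1[C:7](C1CC1)=[S+:2][O-:4].FC(F)(F)[C:6]#[C:5]C(F)(F)F>>FC(F)(F)[C:6]1=[C:5](C(F)(F)F)[O:4][S:2][C:7]1(C1CC1)C1CC1`. In every member two bonds form, C7-C6 and O4-C5. C7-S2 drops to a single bond, and the triple bond C6-C5 becomes a double bond. The drawn products, such as `C[C:7]1(C)[S:2][O:4][C:5](C(F)(F)F)=[C:6]1C(F)(F)F`, contain a five-membered ring of C7, S2, O4, C5 and C6, in which C7 keeps both of its groups. At the transition state the reacting atoms form a ring of five atoms in all four members. These ring atoms are common to the series; what varies lies on C7 alone.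

Drawn side by side, the members fall into two pairs. In the methyl and cyclopropyl members the groups hold carbon and hydrogen alone: a methyl carbon, or one carbon of a three-membered ring, is bonded straight to C7. In the cyanomethyl and methoxymethyl members a methylene stands between C7 and a further function, a cyano group in one case and an ether oxygen bearing a methyl group in the other. None of these groups is bonded to S2, O4, C5 or C6.

A blind forecast was made from these structures before any energy was known. The forecaster reasoned that the two trifluoromethyl groups would make the alkyne a strongly electron-poor partner. It reasoned that the barrier should depend mainly on how much electron density the two groups push toward the carbon end of the dipole. The forecaster expected that the bent ring bonds of the cyclopropyl groups would feed the most density into C7 and give the lowest barrier. Methyl was expected to come next as a weak donor. The forecaster thought that the oxygen of the methoxymethyl groups would withdraw density inductively and leave that member slightly deactivated relative to methyl. It reasoned that the cyano group on each arm would withdraw much more strongly and give the highest barrier of the four.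

Energies now enter the discussion. The level is ωB97M-V/def2-TZVP//B3LYP-D3(BJ)/def2-SVP in the gas phase and the energies are given in electronic energy, unless something else is named; a barrier is counted from the separated molecules.

Now the barriers. The blind forecast that the barriers would rise in the order the cyclopropyl member, the methyl member, the methoxymethyl member and the cyanomethyl member does not hold: in rising order of the barrier in electronic energy above the separated molecules at ωB97M-V/def2-TZVP//B3LYP-D3(BJ)/def2-SVP in the gas phase: the methoxymethyl member, 12.2 kcal/mol, and the cyclopropyl member, 13.0 kcal/mol, about the same; the methyl member, 14.7 kcal/mol; the cyanomethyl member, 17.3 kcal/mol. The series covers a range of 5.1 kcal/mol between the lowest and the highest value of the barrier in electronic energy above the separated molecules at ωB97M-V/def2-TZVP//B3LYP-D3(BJ)/def2-SVP in the gas phase in the series. Beside that range stands a range of 5.5 kcal/mol between the lowest and the highest value of the barrier in electronic energy above the separated molecules at B3LYP-D3(BJ)/def2-SVP in the gas phase in the series.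

The rest of this discussion takes one quantity at a time, for these four members alone. Does the reaction energy go along with the barrier here? In rising order of the reaction energy in electronic energy between the separate, relaxed molecules of the two sides at ωB97M-V/def2-TZVP//B3LYP-D3(BJ)/def2-SVP in the gas phase: the methoxymethyl member, -60.9 kcal/mol; the cyanomethyl member, -56.7 kcal/mol; the cyclopropyl member, -54.9 kcal/mol, and the methyl member, -54.4 kcal/mol, about the same. Among the four members, in two of the four pairs that differ in both, the lower barrier in electronic energy above the separated molecules at ωB97M-V/def2-TZVP//B3LYP-D3(BJ)/def2-SVP in the gas phase goes with the lower reaction energy between the separate, relaxed molecules of the two sides, in the other two with the higher: the two do not go one way together; in one further pair the barrier differs though the reaction energy does not.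

And the distance C7-C6 at the transition state? In rising order of the length of C7-C6 at the transition state: the cyanomethyl member, 2.37 Å; the methyl member, 2.44 Å, and the methoxymethyl member, 2.45 Å, about the same; the cyclopropyl member, 2.67 Å. Among the four members, in every pair that differs in both, the lower barrier in electronic energy above the separated molecules at ωB97M-V/def2-TZVP//B3LYP-D3(BJ)/def2-SVP in the gas phase goes with the longer C7-C6 distance at the transition state; in one further pair the barrier differs though that distance does not.

The other forming bond, O4-C5, comes next. The calculation has O4-C5 measuring 1.83 Å at the transition state of the cyclopropyl member and O4-C5 measuring 1.96 Å at the transition state of the methyl member. The optimised structures give O4-C5 measuring 1.99 Å at the transition state of the methoxymethyl member and O4-C5 measuring 2.03 Å at the transition state of the cyanomethyl member. Among the four members, in every pair that differs in both, the lower barrier in electronic energy above the separated molecules at ωB97M-V/def2-TZVP//B3LYP-D3(BJ)/def2-SVP in the gas phase goes with the shorter O4-C5 distance at the transition state; in one further pair the barrier differs though that distance does not.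

Bond orders offer a second view of the same two bonds. By bond order is meant the Wiberg bond order in the IAO basis, at B3LYP-D3(BJ)/def2-SVP. Taking the new carbon-carbon bond, in rising order of the share of its change in bond order that C7-C6 has made at the transition state: the cyclopropyl member, 17%; the methoxymethyl member, 23%, and the methyl member, 25%, and the cyanomethyl member, 27%, about the same. On the oxygen side, in rising order of the share of its change in bond order that O4-C5 has made at the transition state: the cyanomethyl member, 29%, and the methoxymethyl member, 30%, and the methyl member, 33%, about the same; the cyclopropyl member, 40%. Inside two single members the calculation compares the two bonds directly: at the transition state of the cyclopropyl member, O4-C5 is further along than C7-C6, while at the transition state of the cyanomethyl member, O4-C5 and C7-C6 are about equally far along. The transition state is early in all four members.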